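How does the sulfur end up bonded to an alkyne carbon in this step, and how high is the climb?

Start from the drawing: `C[S@:9](=O)[O:4][CH2:6][C:2]#[C:7]c1ncco1>>C[S@:9](=O)(=[O:4])[C:7](c1ncco1)=[C:2]=[CH2:6]`. On the left, S9 carries a methyl group, a doubly bonded oxygen and O4, and O4 links it to the methylene carbon C6. C6 stands on the alkyne carbon C2, and the other alkyne carbon, C7, carries an oxazole ring. The step drawn here, read from left to right, is a [2,3] rearrangement of a propargyl sulfinate to an allenyl sulfone.

Two bonds have to change as drawn: C7-S9 forms and C6-O4 breaks. On the right, O4 is a second doubly bonded oxygen on S9, and C7, C2 and C6 make up the allene. At the transition state, the reacting atoms form a ring of five atoms. How long are the two bonds at that point?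

The optimised saddle point has C7-S9 at 2.01 Å and C6-O4 at 1.53 Å at the transition state. The reactant side has a C6-O4 distance of 1.42 Å at the reactant end of the path, and the product side has a C7-S9 distance of 1.84 Å at the product end of the path.

For the next question, bond orders are Wiberg bond orders in the IAO basis and charges are IAO charges, at B3LYP-D3(BJ)/def2-SVP. How far has each bond come? C7-S9 stands at 75% of its change in bond order at the transition state, and C6-O4 stands at 16% of its change in bond order. At the transition state, C7-S9 is further along than C6-O4. Where between reactant and product does the saddle point lie? On average the two forming and breaking bonds stand at 46% of their change in bond order at the transition state, and the transition state is central.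

What happens to the charge on the two atoms joining up? S9 shows a charge of 1.24 e on S9 at the reactant end of the path, beside a charge of 1.61 e on S9 at the transition state. C7 shows a charge of -0.06 e on C7 at the reactant end of the path, beside a charge of -0.19 e on C7 at the transition state.

Now to your second question, the climb and where the step ends. For these energies, here the level is ωB97M-V/def2-TZVP//B3LYP-D3(BJ)/def2-SVP in the gas phase, energies are told in electronic energy and a barrier is measured from the minimum at the reactant end of the path, save where something else is named. For this step the calculation finds a 23.1 kcal/mol barrier at ωB97M-V/def2-TZVP//B3LYP-D3(BJ)/def2-SVP in the gas phase, in electronic energy, above the minimum at the reactant end of the path. The path then ends with a reaction energy of -15.6 kcal/mol at ωB97M-V/def2-TZVP//B3LYP-D3(BJ)/def2-SVP in the gas phase, in electronic energy, between the minima at the two ends of the path.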